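`[H]/[C-:3]=[O+:5]\[H].CC(N)(O)[CH2:1]C`

I start from what is drawn. One partner is the same in both reactions: `[H]/[C-:3]=[O+:5]\[H]`, with C3 bonded to O5. The other partner carries C1, and C1 carries H1, a methyl group and one further group. That further group is the only thing that varies.

In the 1-amino-1-hydroxyethyl member the partner is `CC(N)(O)[CH2:1]C`. The carbon next to C1 bears a methyl group, an amino group and a hydroxy group, and no hydrogen. In the hydroxy(methylamino)methyl member the partner is `CNC(O)[CH2:1]C`. There the carbon next to C1 bears a hydrogen, a hydroxy group and a methylamino group. The methyl group has moved from that carbon out onto nitrogen.

Where does the change sit? It is on the group attached to C1, one atom away from the reacting atoms. C1 itself gets a new bond and gives one up. I write the bond changes down. C1-H1 breaks. C3-H1 forms. C1-C3 forms. The products are `CC(CO)C(C)(N)O` and `CNC(O)C(C)CO`.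

Now what would one expect from the structures alone? The forecaster reasoned that the two neighbouring carbons should be electronically close, each carrying one oxygen and one nitrogen. It thought that this would not separate the members much. The forecaster reasoned that space around C1 should matter, because C3 would have to reach H1 and C1 from the side of the bond. The forecaster pictured three substituents directly beside C1 in the 1-amino-1-hydroxyethyl member, which should leave C3 less room. In the other member the neighbour would keep a hydrogen, and the forecaster thought that the methyl group on nitrogen could turn out of the way. It therefore expected the hydroxy(methylamino)methyl member to have the slightly lower barrier.

I need energies now, and I fix the convention: what follows is electronic energy at ωB97M-V/def2-TZVP on geometries from B3LYP-D3(BJ)/def2-SVP in the gas phase wherever nothing else is named, with each barrier counted from the complex of the two partners. On the order of the two barriers, the blind forecast that the hydroxy(methylamino)methyl member would have the lower barrier holds: the barrier in electronic energy above the complex of the two partners at ωB97M-V/def2-TZVP//B3LYP-D3(BJ)/def2-SVP in the gas phase for the hydroxy(methylamino)methyl member, 25.6 kcal/mol, is lower than that for the 1-amino-1-hydroxyethyl member, 27.1 kcal/mol. The blind forecast of 1.5 kcal/mol for the gap by which the hydroxy(methylamino)methyl member would lie below the other, both barriers taken in electronic energy above the complex of the two partners at ωB97M-V/def2-TZVP//B3LYP-D3(BJ)/def2-SVP in the gas phase, came out exactly right, which counts as a hit. Said from one member to the other, the barrier in electronic energy above the complex of the two partners at ωB97M-V/def2-TZVP//B3LYP-D3(BJ)/def2-SVP in the gas phase of the hydroxy(methylamino)methyl member lies 1.5 kcal/mol below that of the 1-amino-1-hydroxyethyl member.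

Next I look at the two transition states. In each, three of the four named atoms form a ring, namely C1, C3 and H1. For the bonds, the bond orders are of Wiberg's kind, in the IAO basis, at B3LYP-D3(BJ)/def2-SVP. I take C1-H1, C3-H1 and C1-C3 in turn and find one statement covering them: the two members are about the same in the mean share of their change in bond order that the three forming and breaking bonds have made, the share of its change in bond order that C3-H1 has made, the share of its change in bond order that C1-C3 has made, the share of its change in bond order that C1-H1 has made and the synchronicity, all at the transition state. As for the place on the path, the transition state is central in both members.

Where does the step end? In the calculation the reaction energy in electronic energy between the minima at the two ends of the path at ωB97M-V/def2-TZVP//B3LYP-D3(BJ)/def2-SVP in the gas phase for the 1-amino-1-hydroxyethyl member, -64.0 kcal/mol, and that for the hydroxy(methylamino)methyl member, -64.5 kcal/mol, are about the same.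

One more check, at the geometry's own level. The first member has a barrier for the 1-amino-1-hydroxyethyl member of 21.6 kcal/mol in electronic energy above the complex of the two partners at B3LYP-D3(BJ)/def2-SVP in the gas phase. The second member shows a barrier for the hydroxy(methylamino)methyl member of 20.0 kcal/mol in electronic energy above the complex of the two partners at B3LYP-D3(BJ)/def2-SVP in the gas phase.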